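Question: which bonds are new, and which change their drawn order, when the two molecules of `O=[N+]([O-])c1cccc(-[c:9]2[n:7][n:2][cH:3][n:4][n:6]2)c1.CO[C:10]#[CH:5]>>CO[C:10]1=[CH:5][C@@:9]2(c3cccc([N+](=O)[O-])c3)[N:7]=[N:2][C@@H:3]1[N:4]=[N:6]2` become one? Answer: in the ring on the left, C9 carries a phenyl group with a nitro group in the meta position, and C3 carries a hydrogen. On the alkyne, C10 carries a methoxy group and C5 a hydrogen. The first molecule is an aryl tetrazine, a six-membered ring of two carbons and four nitrogens, and the second is methoxyacetylene, a terminal alkyne. The right-hand side is one molecule, a bicycle with C9 and C3 as its bridgeheads. The step drawn here, read from left to right, is a Diels-Alder reaction of an azine with an alkyne. Two bonds form on the product side: C9-C5 closes between the aryl-bearing ring carbon and the hydrogen-bearing alkyne carbon, and C3-C10 closes between the hydrogen-bearing ring carbon and the methoxy-bearing alkyne carbon. No bond is drawn as breaking outright. C5-C10 drops from a triple bond to a double bond. In the former ring, C9-N7, C9-N6, N2-C3 and N4-C3 drop to single bonds. N7-N2 and N6-N4 rise to double bonds. The bridgeheads are linked by three two-atom bridges, N7 and N2, N6 and N4, C5 and C10, and both are drawn as stereocentres. Both reaction energies are taken between the separate, relaxed molecules of the two sides, the reactant side's energy being taken off the product side's; the geometries, the harmonic frequencies and the energies all come from one level, B3LYP-D3(BJ)/def2-SVP in the gas phase; in this class two molecules become one. The correction of this step is +3.2 kcal/mol: its reaction energy is -44.5 kcal/mol in electronic energy and -41.3 kcal/mol with zero-point energy. Every vibration keeps some energy even at absolute zero, its zero-point energy, and the correction is the change of that energy; where two molecules join, part of their translation and rotation turns into new vibrations, which add to the product side's zero-point energy. For the 30,156 computed steps of whatever class in which two molecules become one, the largest with 28 non-hydrogen atoms, the correction has a median of +4.5 kcal/mol, and four in five lie between +3.4 kcal/mol and +5.6 kcal/mol; for a step whose class is not counted, that gives the rule by the count of molecules: electronic reaction energy plus 4.5 kcal/mol, margin 1.1 kcal/mol. That count is mostly of cycloadditions, though, and a whole class of any kind can lie outside its margin. The 182 steps counted for this class have their median correction at +3.5 kcal/mol, and four in five of the corrections lie between +3.0 kcal/mol and +3.9 kcal/mol; this step's own correction lies inside that range. The class's own rule puts the reaction energy with zero-point energy of a further step of the class at its electronic reaction energy plus 3.5 kcal/mol, margin 0.5 kcal/mol (how far that range reaches from its median: at least four in five of the counted steps stay within that margin); the margins told here describe the correction's spread, not the reaction energy's accuracy. Here the rule by the count of molecules yields -40.0 kcal/mol and the calculation -41.3 kcal/mol: a gap of 1.3 kcal/mol, outside that rule's margin of 1.1 kcal/mol. By the class's median, -44.5 kcal/mol plus 3.5 kcal/mol, the estimate for this step is -41.0 kcal/mol: a gap of 0.3 kcal/mol to the computed -41.3 kcal/mol, inside the class's margin of 0.5 kcal/mol; here the class's rule comes nearer.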